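`CC[C@H]1[C@H](C=O)[C@@:8]2(C)[N:9]=[CH:6][C@@H:5]1[N:2]=[N:4]2>>CC[C@H]1[C@H](C=O)[C:8](C)=[N:9][CH:6]=[CH:5]1.[N:2]#[N:4]`

`C[C@@:8]12[C@H](C=O)[C@@H](C(F)(F)F)[C@@H:5]([CH:6]=[N:9]1)[N:2]=[N:4]2>>C[C:8]1=[N:9][CH:6]=[CH:5][C@H](C(F)(F)F)[C@H]1C=O.[N:2]#[N:4]`

Taken from left to right as drawn, each of the two reactions is a retro-Diels-Alder loss of dinitrogen from the bridged adduct of an azine and an alkene or allene.

The ethyl member and the trifluoromethyl member share the same six labelled atoms, C5, C6, C8, N9, N2 and N4, and the same bond changes. On the left-hand side of each stands one bridged bicyclic molecule with C8 and C5 as its bridgeheads; C8 carries a methyl group. Three two-atom bridges join these bridgeheads: N2 and N4, joined by a double bond; C6 and N9, joined by a double bond; and a pair of ring carbons, of which the one bonded to C8 carries a formyl group. The right-hand side of each holds two molecules, dinitrogen and a six-membered ring of five carbons and one nitrogen. C8-N4 and N2-C5 are gone from the right-hand side. N2-N4, a double bond on the left-hand side, is the triple bond of dinitrogen on the right-hand side. C8-N9 rises to a double bond, C5-C6 rises to a double bond, and C6-N9 drops to a single bond. The one group changed is the substituent on the ring carbon bonded to C5: an ethyl group in the ethyl member, a trifluoromethyl group in the trifluoromethyl member. On both sides of each reaction this group stands on that carbon, next to C5, and none of the bonds named above belongs to that carbon.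

Which member has the lower, that is the more negative, reaction energy is said only for differences above 1.0 kcal/mol; the same structures, those optimised in the gas phase, are used in both media; neither the kind of energy nor the level changes: each number is an electronic reaction energy at B3LYP-D3(BJ)/def2-SVP; a reaction energy is, for both members, the difference between the separate, relaxed molecules of the two sides, left-hand side subtracted from right-hand side.

For the reaction energy in the gas phase the calculation returns -31.2 kcal/mol for the ethyl member and -33.3 kcal/mol for the trifluoromethyl member: the trifluoromethyl member is lower in reaction energy by 2.1 kcal/mol.

In a conductor-like polarizable continuum model of acetonitrile, -28.7 kcal/mol is computed as the reaction energy of the ethyl member, -31.8 kcal/mol as that of the trifluoromethyl member; the trifluoromethyl member's reaction energy is the lower of the two, by 3.1 kcal/mol.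

Subtracting the ethyl member's reaction energy from the trifluoromethyl member's gives the energy of a formal exchange: the trifluoromethyl member's reaction forwards, the ethyl member's backwards.

The step from the gas phase to the conductor-like model of acetonitrile changes the reaction energy of the ethyl member by +2.5 kcal/mol and that of the trifluoromethyl member by +1.5 kcal/mol; the difference reads -2.1 kcal/mol in the gas phase and -3.1 kcal/mol in the conductor-like model of acetonitrile and so changes by 1.0 kcal/mol.

In this class, where 416 pairs of 385 reactions are counted, this change of medium shifts a reaction energy by 2.4 kcal/mol and the difference within a pair by 0.3 kcal/mol, median sizes; in eight pairs out of ten the difference changes by at most 0.7 kcal/mol; 191 pairs can be ranked in the gas phase, and in the conductor-like model of acetonitrile the ranking is unchanged in 157, reversed in none and lost, as too close, in 34; this pair was itself counted for the class.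

In the case of one more pair from this class, carry the difference in the gas phase over unchanged; eight times out of ten the difference in the conductor-like model of acetonitrile lies within 0.7 kcal/mol of that; the ranking is kept in 157 of 191 ranked pairs; one reaction energy alone shifts by 2.4 kcal/mol in the median, at least double the 0.3 kcal/mol of a difference; the accuracy of the continuum model is not what these counts test.

In this pair the difference changes by 1.0 kcal/mol, outside the rule's 0.7 kcal/mol; in the gas phase as in the conductor-like model of acetonitrile, the lower reaction energy belongs to the trifluoromethyl member.

How often such an estimate holds was counted on some computed cases of the class; for further cases it may hold less often.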